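To turn the left side of `C[C@@H:1]1[O:7][CH:2]=[C:5]1c1ncco1>>C/[CH:1]=[C:5](\c1ncco1)[CH:2]=[O:7]` into the right side, one bond has to be broken, O7-C1, and no bond has to be made between atoms that start out unbonded. The other three changes are changes of order on bonds already present. The reactant, `C[C@@H:1]1[O:7][CH:2]=[C:5]1c1ncco1`, is an oxete: a four-membered ring of one oxygen and three carbons. Going round that ring, O7 is singly bonded to C1 and to C2, C2 carries a double bond to C5, and C5 is singly bonded back to C1. C1 is a stereocentre bearing a methyl group and a hydrogen, and C2 bears a hydrogen. C5 bears an oxazole ring, attached through the carbon between the ring nitrogen and the ring oxygen; this oxazole ring is drawn the same on both sides of the arrow.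

Now the electrons. O7-C1 breaks, and its electron pair goes into the link between C5 and C1, where C5-C1 rises to a double bond. The pair of the double bond at C2 shifts toward the oxygen: C2-C5 drops to a single bond and O7-C2 rises to a double bond. Two electron pairs move, and neither side carries a formal charge.

What comes out is an open chain with C1, C5, C2 and O7 in a row: the unsaturated aldehyde `C/[CH:1]=[C:5](/[CH:2]=[O:7])c1ncco1`, with C2 as the aldehyde carbon. The oxazole ring stays on C5, which is bonded to the aldehyde group as well. C1 is now an alkene carbon, and as drawn its methyl group lies on the same side of C5-C1 as the oxazole ring, with the aldehyde group opposite.

Each number in a solvent rests on single points at the gas-phase geometries, in electronic energy at B3LYP-D3(BJ)/def2-SVP, and is set against the gas phase; the barrier is counted from the minimum at the reactant end of the path; up to 0.5 kcal/mol counts as about the same. The calculation finds a barrier of 21.6 kcal/mol in the gas phase. Acetonitrile lowers the barrier by 0.8 kcal/mol in the conductor-like model and lowers it by 0.7 kcal/mol in SMD. Toluene lowers the barrier by 0.5 kcal/mol in the conductor-like model and lowers it by 0.4 kcal/mol in SMD: both count as about the same as in the gas phase. In the conductor-like model the barrier comes out about the same in acetonitrile and in toluene: 0.3 kcal/mol apart. By charge is meant the IAO charge. The labelled atoms are C1, O7, C2 and C5, the ring atoms of the reactant as drawn, and at them O7-C1 breaks, O7-C2 rises to a double bond, C5-C1 rises to a double bond and C2-C5 drops to a single bond. At the transition state the labelled atoms bear 0.17 e more charge, signs aside, than at the reactant end of the path. Take 100 steps computed alike whose labelled atoms bear over 0.10 e more charge, signs aside, at the transition state: acetonitrile in the conductor-like model lowers the barrier in 64 of them, leaves it about the same in 20 and raises it in 16; this step is among the 64 with the lower barrier; in SMD acetonitrile lowers this step's barrier.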